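The pyrone `C[c:4]1[cH:7][cH:9]c(=O)o[cH:1]1` is a six-membered ring that holds one oxygen. C1 is bonded to this ring oxygen, and C9 is bonded to the carbon of the lactone carbonyl. C4 stands next to C1 and carries a methyl group, while C7 links C4 to C9. In the alkyne `CN(C)C(=O)[C:6]#[CH:5]`, C6 carries the dimethylamide group and C5 carries a hydrogen. The step as drawn is `C[c:4]1[cH:7][cH:9]c(=O)o[cH:1]1.CN(C)C(=O)[C:6]#[CH:5]>>CN(C)C(=O)[C:6]1=[CH:5][C@@H:9]2C(=O)O[C@H:1]1[C:4](C)=[CH:7]2`. Two bonds form, C9-C5 and C1-C6. In the drawn product, C5-C6 is a double bond and C7-C4 is a double bond. The step drawn here, read from left to right, is a Diels-Alder reaction of a 2-pyrone with an alkyne.

From the structures alone, the conjugation of the pyrone ring would have to be disrupted. The forecaster reasoned that this should raise the barrier. The forecaster also thought that an alkyne would be stiffer than an alkene. Its reading of the two partners went atom by atom. C1 was mistakenly thought to be the richer end of the diene, and C9 the poorer one; in a pyrone of this kind it is the other way round. The amide carbonyl should make C5 the electrophilic end of the alkyne. C1-C6 would bring the amide-bearing carbon against the end flanked by the methyl group, whereas C9-C5 would join two open ends. The forecaster concluded that C9-C5 should form ahead of C1-C6. It expected a central transition state and a path running in one stage.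

The level is B3LYP-D3(BJ)/def2-SVP in the gas phase and the energies are given in electronic energy, unless something else is named; a barrier is counted from the complex of the two partners. In the same way, bond orders are Wiberg bond orders in the IAO basis and charges are IAO charges. The atoms to watch along the path are C9 and C5 on one side, C1 and C6 on the other. 1% into the stretch of the path in which the bonds change, the electronic energy at B3LYP-D3(BJ)/def2-SVP in the gas phase stands at 13.3 kcal/mol above the complex of the two partners; C9-C5 is 2.62 Å long (bond order 0.06), C1-C6 is 2.66 Å long (0.05).

Where does the transition state lie? The transition state lies at 42% of the stretch of the path in which the bonds change.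

How high is the saddle point? The climb comes out as a barrier in electronic energy above the complex of the two partners at ωB97M-V/def2-TZVP//B3LYP-D3(BJ)/def2-SVP in the gas phase that comes to 26.8 kcal/mol. Along the path itself the calculation has a barrier in electronic energy above the complex of the two partners at B3LYP-D3(BJ)/def2-SVP in the gas phase that comes to 25.1 kcal/mol. The blind forecast of 26.0 kcal/mol for the barrier in electronic energy above the complex of the two partners at B3LYP-D3(BJ)/def2-SVP in the gas phase was 0.9 kcal/mol too high, which counts as a hit. The blind forecast that the transition state would be central does not hold: the two forming bonds have made 34% of their change in bond order at the transition state, on average: by that measure (under 40% early, over 60% late) it is early; where it lies on the way, in per cent of the stretch, is another measure.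

In what sequence do C9-C5 and C1-C6 change? The blind forecast that C9-C5 would change before C1-C6 along the path does not hold: along the path C9-C5 and C1-C6 change together. C9-C5 is half changed at 52% of the stretch of the path in which the bonds change, and C1-C6 is half changed at 54% of that stretch. On the shape of the path, the blind forecast that the path would run in one stage holds: the path runs in one stage.

Attention returns to the lengths of C9-C5 and C1-C6. 51% into the stretch of the path in which the bonds change, the electronic energy at B3LYP-D3(BJ)/def2-SVP in the gas phase stands at 23.6 kcal/mol above the complex of the two partners; C9-C5 is 2.09 Å long (bond order 0.49), C1-C6 is 2.13 Å long (0.44). At 51% of that stretch the path is not yet at its end: the energy there lies 53.3 kcal/mol above the minimum at the product end of the path. The step as a whole carries a -29.7 kcal/mol reaction energy in electronic energy between the minima at the two ends of the path at B3LYP-D3(BJ)/def2-SVP in the gas phase.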